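How high is the barrier of this step, and which of its several numbers do I call the barrier?

Take the bonds in `C[C:7]#[N+:9][S-:2].COC[C:8](c1ncco1)=[O:4]>>COC[C@@:8]1(c2ncco2)[C:7](C)=[N:9][S:2][O:4]1` one at a time. C7-C8 forms, and S2-O4 forms. C8-O4 drops to a single bond, while C7-N9, drawn triple on the left, is drawn double on the right. The product carries a new five-membered ring.

The step drawn here, read from left to right, is a 1,3-dipolar cycloaddition of a nitrile sulfide to a carbonyl group.

This way round is computed here as a rival to the other one; whether partners of these two kinds take it in an experiment is not said here.

What stays open? How high does the saddle point stand above the two separated molecules? Does that height stay put when the kind of energy changes, or when the level changes? And where does the path end?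

To keep one convention in view, the level is ωB97M-V/def2-TZVP//B3LYP-D3(BJ)/def2-SVP in the gas phase and the energies are given in electronic energy, unless something else is named; a barrier is counted from the separated molecules. The climb to the saddle point comes out as a 16.2 kcal/mol barrier in electronic energy above the separated molecules at ωB97M-V/def2-TZVP//B3LYP-D3(BJ)/def2-SVP in the gas phase.

Now walk through the kinds of energy, starting from that bare electronic figure. Zero-point energy comes in at the first stop, which gives a 17.5 kcal/mol barrier in electronic energy with zero-point energy above the separated molecules at ωB97M-V/def2-TZVP//B3LYP-D3(BJ)/def2-SVP in the gas phase. The next stop is enthalpy, with a 16.7 kcal/mol barrier in enthalpy above the separated molecules at ωB97M-V/def2-TZVP//B3LYP-D3(BJ)/def2-SVP in the gas phase. Passing to free energy, the calculation finds a 30.1 kcal/mol barrier in free energy (harmonic, 1 atm) above the separated molecules at ωB97M-V/def2-TZVP//B3LYP-D3(BJ)/def2-SVP in the gas phase. The treatment of the low modes then leads to a 30.6 kcal/mol barrier in free energy (low modes after Grimme, 1 atm) above the separated molecules at ωB97M-V/def2-TZVP//B3LYP-D3(BJ)/def2-SVP in the gas phase.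

One choice remains, the standard state. The standard state of a dissolved species is the reference concentration at which its free energy is counted. With that reference, the same saddle point has a 28.2 kcal/mol barrier in free energy (harmonic, 1 M) above the separated molecules at ωB97M-V/def2-TZVP//B3LYP-D3(BJ)/def2-SVP in the gas phase. Its low-mode counterpart is a 28.7 kcal/mol barrier in free energy (low modes after Grimme, 1 M) above the separated molecules at ωB97M-V/def2-TZVP//B3LYP-D3(BJ)/def2-SVP in the gas phase.

Now turn to the level of theory. Keeping the structures of the saddle point and of the minima on both sides as B3LYP-D3(BJ)/def2-SVP gave them, the barrier in electronic energy above the separated molecules in the gas phase is 11.4 kcal/mol at B3LYP-D3(BJ)/def2-SVP, 21.3 kcal/mol at B3LYP/6-31G(d), 12.4 kcal/mol at B3LYP-D3(BJ)/6-31G(d), 18.0 kcal/mol at ωB97X-D/6-311+G(d,p) and 16.2 kcal/mol at ωB97M-V/def2-TZVP. Take these one by one against the level of the geometry itself. To begin, going from B3LYP-D3(BJ)/def2-SVP to B3LYP/6-31G(d)//B3LYP-D3(BJ)/def2-SVP, in electronic energy in the gas phase, raises the barrier, counted from the separated molecules, by 9.9 kcal/mol. Next, going from B3LYP-D3(BJ)/def2-SVP to B3LYP-D3(BJ)/6-31G(d)//B3LYP-D3(BJ)/def2-SVP, in electronic energy in the gas phase, moves the barrier, counted from the separated molecules, by 1.0 kcal/mol, which counts as about the same. Then, going from B3LYP-D3(BJ)/def2-SVP to ωB97X-D/6-311+G(d,p)//B3LYP-D3(BJ)/def2-SVP, in electronic energy in the gas phase, raises the barrier, counted from the separated molecules, by 6.6 kcal/mol.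

Last, where does the step lead?

The step has a reaction energy of -3.0 kcal/mol in electronic energy between the minima at the two ends of the path at B3LYP-D3(BJ)/def2-SVP in the gas phase.

It also has a reaction energy of -15.4 kcal/mol in electronic energy between the minima at the two ends of the path at ωB97M-V/def2-TZVP//B3LYP-D3(BJ)/def2-SVP in the gas phase.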